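`[F:1][C:3][F:8].CC(C)(c1cccc(Cl)c1)[C:2]#[CH:9]>>CC(C)(c1cccc(Cl)c1)[C:2]1=[CH:9][C:3]1([F:1])[F:8]`

`[F:1][C:3][F:8].COc1ccccc1C(C)(C)[C:2]#[CH:9]>>COc1ccccc1C(C)(C)[C:2]1=[CH:9][C:3]1([F:1])[F:8]`

Taken from left to right as drawn, the one reaction is an addition of a singlet carbene to an alkyne (a cyclopropene forms) and so is the other.

The single change between the two structures is the substituent on one benzene ring. The 3-chlorophenyl member has a chlorine on that ring, and the 2-methoxyphenyl member has a methoxy group. The methoxy group stands on the ring carbon next to the point of attachment; the chlorine stands one ring carbon beyond that position. On the left-hand side of each reaction are two molecules. One is the carbene, C3 with its two fluorines, F1 and F8. The other is a terminal alkyne: C9 carries a hydrogen, and C2 carries a carbon that bears two methyl groups and the substituted benzene ring. On the right-hand side of each reaction is one molecule, a cyclopropene, whose three-membered ring is made up of C2, C9 and C3. Two bonds form: C3-C9 and C3-C2. C9-C2 is a triple bond on the left-hand side and a double bond on the right-hand side. Every atom of the left-hand side stands in the product. The changed ring sits away from the reacting atoms on both sides of each reaction: it is attached to the carbon with the two methyl groups, and that carbon is bonded to C2.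

The four numbers rest on the structures optimised at B3LYP-D3(BJ)/def2-SVP, on which the harmonic frequencies are computed at the same level; either member's reaction energy is a difference between the separate, relaxed molecules of the two sides: right-hand side less left-hand side; which member has the lower, that is the more negative, reaction energy is said only for differences above 1.0 kcal/mol; the level B3LYP-D3(BJ)/def2-SVP and the gas phase are common to the four reaction energies; each free energy is that of ideal gases at 1 atm and 298.15 K; two molecules end as one in both reactions: translation and rotation are given up for vibration, a loss of entropy that the free energy counts and the electronic energy does not.

The reaction energies in electronic energy are -57.7 kcal/mol (the 3-chlorophenyl member) and -60.1 kcal/mol (the 2-methoxyphenyl member): a difference of 2.4 kcal/mol, and the 2-methoxyphenyl member lies lower.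

The 3-chlorophenyl member has a reaction energy of -41.9 kcal/mol in free energy, the 2-methoxyphenyl member one of -43.9 kcal/mol: a difference of 2.0 kcal/mol, and the 2-methoxyphenyl member lies lower.

Run the 2-methoxyphenyl member's reaction forwards and the 3-chlorophenyl member's backwards, on paper: the energy of that exchange is the 2-methoxyphenyl member's reaction energy less the 3-chlorophenyl member's.

From electronic energy to free energy, +15.8 kcal/mol is the shift of the 3-chlorophenyl member's reaction energy and +16.2 kcal/mol that of the 2-methoxyphenyl member's; the difference was -2.4 kcal/mol and becomes -2.0 kcal/mol: a change of 0.4 kcal/mol.

For 177 pairs from 135 reactions of the class, 0.5 kcal/mol is the median size of a difference's change, 15.8 kcal/mol that of a reaction energy's shift; in eight pairs out of ten the change is 1.0 kcal/mol or less; a lower member is named in electronic energy in 79 pairs; in free energy that member stays lower in 53, gives way in none, and the call is too close in 26; this pair was itself counted.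

Looking ahead to the next pair of this class, the difference in electronic energy serves as the estimate in free energy, to within 1.0 kcal/mol eight times out of ten; the ranking is kept in 53 of 79 ranked pairs; single reaction energies are shifted at least twice as much, 15.8 kcal/mol against 0.5 kcal/mol in the median; what is measured is the change of the kind of energy, not the error of the harmonic treatment.

This pair: a change of 0.4 kcal/mol in the difference, within the 1.0 kcal/mol that covers eight pairs in ten; the ranking is the same both times: the 2-methoxyphenyl member lies lower in electronic energy and in free energy.

How often such an estimate holds was counted on some computed cases of the class; for further cases it may hold less often.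

The electronic reaction energies are better taken from ωB97M-V/def2-TZVP, which on the same geometries gives -51.0 kcal/mol for the 3-chlorophenyl member and -52.7 kcal/mol for the 2-methoxyphenyl member.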